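The bonds that have to be broken in `O=[C:2]1[CH2:6][C@:3](c2ccc(Br)cc2)(C(F)(F)F)[O:9]1>>O=[C:2]=[O:9].FC(F)(F)[C:3](c1ccc(Br)cc1)=[CH2:6]` are C6-C2 and C3-O9. As drawn, from left to right, this step is a loss of carbon dioxide from a beta-lactone ([2+2] cycloreversion to an alkene). The starting material is a single molecule built on a ring of four atoms: C2, C6, C3 and O9 in that order, with O9 joined back to C2. C2 is the carbonyl carbon of the lactone; it carries a doubly bonded oxygen outside the ring and has single bonds to C6 and O9. C6 is a methylene carbon with two hydrogens, lying between C2 and C3. O9 is the ring oxygen, the ester oxygen that links C3 to C2. C3 is the substituted corner of the ring. Besides C6 and O9 it carries a para-bromophenyl group and a trifluoromethyl group, which makes four different groups on one carbon, and the drawing gives that carbon a defined configuration. The two bonds that break share no atom. The ring is gone in the products, and one molecule has become two. C6-C3 rises to a double bond in an alkene, where C3 bears the para-bromophenyl and trifluoromethyl groups and is no longer a stereocentre, and C6 is a methylene end. O9-C2 rises to a double bond, and C2, now with two doubly bonded oxygens, is the carbon of carbon dioxide. The aryl ring, its bromine and the three fluorines keep all their bonds as drawn. The geometries come from B3LYP-D3(BJ)/def2-SVP; the barriers, electronic energies in the gas phase, count from the reactant at its lowest located minimum. Between B3LYP-D3(BJ)/def2-SVP and B3LYP-D3(BJ)/def2-TZVP this step's barrier moves by -2.9 kcal/mol: from 38.0 kcal/mol to 35.1 kcal/mol. The class's own record, 166 steps computed alike: a median move of -3.1 kcal/mol, eight of ten from -3.9 kcal/mol to -2.3 kcal/mol: this step lies inside that span. In eight of ten or more of these steps the class's median, added to the barrier at B3LYP-D3(BJ)/def2-SVP, gave the barrier at B3LYP-D3(BJ)/def2-TZVP to within 0.8 kcal/mol: on a next step of the class computed alike allow for that much. For this step too the sum came within the allowance: 34.9 kcal/mol, 0.2 kcal/mol from its barrier at B3LYP-D3(BJ)/def2-TZVP. On the same geometries the more reliable ωB97M-V/def2-TZVP gives this step a barrier of 45.4 kcal/mol.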